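Bonds to make and break, by label, in `COC(=O)c1ccc([C:2]#[N+:8][N-:4][CH:6]=[CH2:3])cc1>>COC(=O)c1ccc([C:2]2=[N:8][N:4]=[CH:6][CH2:3]2)cc1`: C2-C3 has to be made, nothing drawn is cut outright, and C2-N8, N4-C6 and C6-C3 each change their drawn order. As drawn, from left to right, this step is a 1,5-electrocyclisation of an N-vinyl nitrile imine.

Reactant: a benzene ring with two groups para to each other. One is the methyl ester; the other is the open chain C2, N8, N4, C6, C3, attached through C2. C2 bears the aryl ring and no hydrogen, and C2-N8 is drawn as a triple bond. N8 carries the formal plus charge and N4 the formal minus charge. The two nitrogens are joined by N4-N8, drawn as a single bond on both sides of the arrow. N4 bears no hydrogen and holds the vinyl group through N4-C6, a single bond in the reactant. C6 bears one hydrogen, and C6-C3 is the carbon-carbon double bond of that vinyl group. C3 is the methylene end, with two hydrogens and nothing else. C2 and C3 are the two ends of a five-atom chain, so joining them closes a five-membered ring.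

In the step, C2-C3 forms as the new bond. C2-N8 drops to a double bond, N4-C6 rises to a double bond, and C6-C3 drops to a single bond. New in the product is a neutral five-membered ring with both formal charges gone: C2 keeps its aryl ring, and C3 is now a ring methylene between C2 and C6.

Geometries from B3LYP-D3(BJ)/def2-SVP; on them electronic energies in the gas phase, barriers from the reactant at its lowest located minimum. The barrier of this step: 19.0 kcal/mol at M06-2X/def2-TZVP; 13.9 kcal/mol at ωB97M-V/def2-TZVP; the move, -5.1 kcal/mol. The 99 steps of its class computed alike show -4.1 kcal/mol in the median for that change, eight of ten between -5.1 kcal/mol and -3.7 kcal/mol: this step lies at the lower edge of that span. In eight of ten or more of these steps the class's median, added to the barrier at M06-2X/def2-TZVP, gave the barrier at ωB97M-V/def2-TZVP to within 1.0 kcal/mol: on a next step of the class computed alike allow for that much. For this step the sum is 14.9 kcal/mol and the barrier at ωB97M-V/def2-TZVP 13.9 kcal/mol: 1.0 kcal/mol apart, within the allowance; taken as it is, the barrier at M06-2X/def2-TZVP misses that at ωB97M-V/def2-TZVP by 5.1 kcal/mol; this step is itself among the 99 steps counted.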